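`CS[C:3](=[S:7])[O:5][CH2:1]/[CH:2]=[CH:6]/c1ccccn1`

Ring first. Six atoms carry the change: S7, C3, O5, C1, C2 and C6, with the chain running from S7 through C3, O5, C1 and C2 to C6, where the new contact closes the loop.

The step as drawn: `CS[C:3](=[S:7])[O:5][CH2:1]/[CH:2]=[CH:6]/c1ccccn1>>CS[C:3]([S:7][C@@H:6](c1ccccn1)[CH:2]=[CH2:1])=[O:5]`. The step drawn here, read from left to right, is a [3,3] rearrangement of an O-allylic thiono compound to the S-allylic thiolo compound, drawn as one step.

Reading the two sides. On the left, C3 has a double bond to S7 and a single bond to O5, O5 is bonded to the methylene carbon C1, C2-C6 is the double bond, and C6 carries the pyridine ring. On the right, S7 is bonded to C6, C1-C2 is the double bond, and C3 has its double bond to O5. So S7-C6 forms and O5-C1 breaks. C3-O5 rises to a double bond and S7-C3 drops to a single bond. C1-C2 rises to a double bond and C2-C6 drops to a single bond. The methylthio group on C3 and the pyridine ring on C6 stand outside the ring. At the saddle point the six reacting atoms lie as a chair.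

Open questions. How high is that saddle point above the reactant? What does "the barrier" mean once one saddle point can be quoted in several kinds of energy? How far does each kind move the number, and in which direction? Where does the step end?

Convention for these notes: unless the sentence names something else, read every energy as electronic energy at ωB97M-V/def2-TZVP on geometries from B3LYP-D3(BJ)/def2-SVP in the gas phase and every barrier as measured from the reactant at its lowest located minimum.

The saddle point starts out with a 29.9 kcal/mol barrier above the reactant at its lowest located minimum, in electronic energy at ωB97M-V/def2-TZVP//B3LYP-D3(BJ)/def2-SVP in the gas phase.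

Zero-point energy is the vibrational energy a molecule keeps even at absolute zero.

With that term included, the saddle point carries a 28.4 kcal/mol barrier above the reactant at its lowest located minimum, in electronic energy with zero-point energy at ωB97M-V/def2-TZVP//B3LYP-D3(BJ)/def2-SVP in the gas phase. Going from electronic energy to electronic energy with zero-point energy at B3LYP-D3(BJ)/def2-SVP in the gas phase lowers the barrier, counted from the reactant at its lowest located minimum, by 1.5 kcal/mol.

The next kind along is enthalpy, with a 28.2 kcal/mol barrier above the reactant at its lowest located minimum, in enthalpy at ωB97M-V/def2-TZVP//B3LYP-D3(BJ)/def2-SVP in the gas phase. Going from electronic energy to enthalpy at B3LYP-D3(BJ)/def2-SVP in the gas phase lowers the barrier, counted from the reactant at its lowest located minimum, by 1.7 kcal/mol.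

Then comes free energy, in its harmonic form, with a 29.5 kcal/mol barrier above the reactant at its lowest located minimum, in free energy (harmonic, 1 atm) at ωB97M-V/def2-TZVP//B3LYP-D3(BJ)/def2-SVP in the gas phase. Going from electronic energy to free energy (harmonic, 1 atm) at B3LYP-D3(BJ)/def2-SVP in the gas phase moves the barrier, counted from the reactant at its lowest located minimum, by 0.4 kcal/mol: the two values count as about the same.

Changing the standard state brings a 29.5 kcal/mol barrier above the reactant at its lowest located minimum, in free energy (harmonic, 1 M) at ωB97M-V/def2-TZVP//B3LYP-D3(BJ)/def2-SVP in the gas phase.

Treating the low modes after Grimme brings a 29.2 kcal/mol barrier above the reactant at its lowest located minimum, in free energy (low modes after Grimme, 1 atm) at ωB97M-V/def2-TZVP//B3LYP-D3(BJ)/def2-SVP in the gas phase. Going from electronic energy to free energy (low modes after Grimme, 1 atm) at B3LYP-D3(BJ)/def2-SVP in the gas phase moves the barrier, counted from the reactant at its lowest located minimum, by 0.7 kcal/mol: the two values count as about the same.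

With that treatment and the other standard state, the figure to keep is a 29.2 kcal/mol barrier above the reactant at its lowest located minimum, in free energy (low modes after Grimme, 1 M) at ωB97M-V/def2-TZVP//B3LYP-D3(BJ)/def2-SVP in the gas phase.

Now the end of the path.

The step closes with a -4.4 kcal/mol reaction energy between the minima at the two ends of the path, in electronic energy at ωB97M-V/def2-TZVP//B3LYP-D3(BJ)/def2-SVP in the gas phase.

The same pair of minima shows a -1.9 kcal/mol reaction energy between the minima at the two ends of the path, in electronic energy at B3LYP-D3(BJ)/def2-SVP in the gas phase.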